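What the forecaster could see was the drawn reaction and the bonds that change; what it could not see was any number of the calculation. The reaction as drawn is `[C@H]1(C(=O)NCc2ccc3c(nccc3c2)N)n2c([c:7](nc(c2=O)NC2CCC2)[Cl:5])C(CC)(C1)CC.C[NH:8]C>>[C@@H]1(n2c([c:7](nc(NC3CCC3)c2=O)[NH+:8](C)C)C(C1)(CC)CC)C(NCc1cc2ccnc(c2cc1)N)=O.[Cl-:5]`. The substrate `[C@@H]1(C(NCc2cc3c(c(N)ncc3)cc2)=O)CC(CC)(CC)c2n1c(=O)c(NC1CCC1)n[c:7]2[Cl:5]` carries a six-membered ring with two nitrogens, a carbonyl group and a cyclobutylamino group. Chlorine Cl5 stands on C7 of that ring, next to a ring nitrogen. The dimethylamine `C[NH:8]C` brings N8 with its hydrogen. C7-N8 forms and C7-Cl5 breaks. The change drawn is an attack of a neutral amine at a heteroaryl carbon that carries chlorine.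

The forecaster reasoned that in the gas phase the step must separate charge, giving an ammonium centre on the ring and a chloride ion. It thought that attraction within the ion pair would offer the chief stabilisation. The forecaster judged the ring to be only modestly activated. The adjacent ring nitrogen and the carbonyl group should help accept electron density, but the cyclobutylamino group and the ring nitrogen bearing the side chain should push density in. The forecaster argued that the dimethylamine would have to approach C7 past the ethyl groups. The forecaster concluded that these factors would put the barrier above that of a simpler chlorinated ring. The forecaster pictured a late transition state because the charge-separated product would be poorly stabilised. The forecaster expected the forming bond to be fairly short there, though longer than its final single bond. The forecaster reasoned that the carbon-chlorine bond must stretch substantially before chloride could be released.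

The origin of energies and geometries is OrbMol v2, which is a neural network potential. In what follows, barriers count from the two partners' complex, in gas-phase electronic energy. The step as drawn has a reaction energy of -12.6 kcal/mol between the minima at either end, where the products lie together as an ion pair. The calculation then gives a barrier of 39.0 kcal/mol. The blind forecast of 36.0 kcal/mol for the barrier was 3.0 kcal/mol too low. A single arrangement and conformer of the partners was followed, and a lower one may exist.

Now the structure at the top of the barrier. Wiberg bond orders and charges are from GFN2-xTB. The computed structure has C7-N8 with a bond order of 0.53 at the transition state and C7-Cl5 with a bond order of 0.65. As for the two partners, the dimethylamine has given up electron density at the saddle point, and the substrate has taken up electron density at the transition state.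

The breaking bond appears with C7-Cl5 of length 1.74 Å at the start of the path and C7-Cl5 measuring 2.01 Å in the transition structure. The forecast of 2.25 Å for C7-Cl5 ended up 0.24 Å too long. The forming bond has C7-N8 of length 1.46 Å at the product end, beside a C7-N8 separation of 1.77 Å at the saddle point. The forecast of 1.70 Å for C7-N8 lay 0.07 Å too short. The potential was fitted to ωB97M-V in def2-TZVPD. The energy of the saddle point was lowered by three tenths of a kcal/mol, to agree with DFT on related steps.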